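The substrate `[N-]=[N+]=Nc1cccc(F)n1` is a six-membered ring of five carbons and one nitrogen, carrying two groups, an azide group and a fluorine atom, on the two carbons that flank the ring nitrogen. Written with labels, the step is `Fc1ccc[c:1]([N:8]=[N+:7]=[N-:9])[n:2]1>>Fc1ccc[c:1]2[n:8][n:7][n:9][n:2]12`. C1 is the ring carbon bearing the azide group, and N2 is the ring nitrogen next to it. The azide chain runs from N8, bonded to C1, through N7, which carries the formal positive charge, to N9, the terminal atom with the formal negative charge. On the other side of N2 stands the carbon that bears the fluorine, so N2 has a substituted carbon on each side. The fluorine remains on that carbon in the product, and the ring carbons away from the azide group are untouched by the step.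

The two ends of the arrow show what has to happen. The terminal atom N9 has to reach the ring nitrogen N2, and N2-N9 forms as the new bond. Nothing leaves and nothing is added, so the step is an isomerisation: one bond forms and none breaks. The product `Fc1ccc[c:1]2[n:8][n:7][n:9][n:2]12` is a fused bicycle, a six-membered ring sharing an edge with a five-membered ring that holds four nitrogens and one carbon. In a Kekulé drawing of that product, C1-N8 rises to a double bond. The formal charges of the azide chain are absent from the product as drawn, and N2 has three ring bonds, where it had two.

Each number in a solvent rests on single points at the gas-phase geometries, in electronic energy at B3LYP-D3(BJ)/def2-SVP, and is set against the gas phase; the barrier is counted from the minimum at the reactant end of the path; up to 0.5 kcal/mol counts as about the same. The calculation finds for this ring closure a barrier of 24.7 kcal/mol in the gas phase. In acetonitrile the conductor-like model lowers the barrier by 1.3 kcal/mol and SMD lowers it by 2.1 kcal/mol. In toluene the conductor-like model lowers the barrier by 0.7 kcal/mol and SMD lowers it by 1.3 kcal/mol. Of the two solvents in the conductor-like model, acetonitrile gives the lower barrier, by 0.6 kcal/mol. The charges are IAO charges. The labelled atoms are C1 and N2 of the six-membered ring and N8, N7 and N9 of the azide chain; at them N2-N9 forms, C1-N8 gains double-bond character and N7-N9 drops in bond order. At the transition state the labelled atoms bear 0.42 e less charge, signs aside, than at the reactant end of the path. In every 100 steps computed alike whose labelled atoms bear over 0.10 e less charge, signs aside, at the transition state, acetonitrile in the conductor-like model lowers the barrier in 31, raises it in 34 and leaves it about the same in 35: this step belongs to the 31 with the lower barrier; in SMD acetonitrile lowers this step's barrier.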